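`CC(=O)O[C:6]([CH:3]=[CH2:4])=[CH2:8].CC(=O)OC[CH:2]=[O:9]`

C6 carries an acetoxy group in the diene `CC(=O)O[C:6]([CH:3]=[CH2:4])=[CH2:8]` and a bromine in the diene `Br[C:6]([CH:3]=[CH2:4])=[CH2:8]`. C6 is an inner carbon of the diene. Its neighbours are the methylene end C8 and the carbon C3, and C3 is bonded to the other methylene end, C4. The partner in both members is the aldehyde `CC(=O)OC[CH:2]=[O:9]`, with an acetoxymethyl group on the carbonyl carbon C2. The acetoxy member runs as `CC(=O)O[C:6]([CH:3]=[CH2:4])=[CH2:8].CC(=O)OC[CH:2]=[O:9]>>CC(=O)OC[C@H:2]1[CH2:8][C:6](OC(C)=O)=[CH:3][CH2:4][O:9]1`. Two bonds form, C8-C2 and C4-O9, and C6 forms no new bond, which leaves the varied group next to a reacting atom and off the new bonds themselves. C2-O9 drops to a single bond, C6-C3 rises to a double bond, and C8-C6 and C3-C4 drop to single bonds. The products `CC(=O)OC[C@H:2]1[CH2:8][C:6](OC(C)=O)=[CH:3][CH2:4][O:9]1` and `CC(=O)OC[C@H:2]1[CH2:8][C:6](Br)=[CH:3][CH2:4][O:9]1` each hold a six-membered ring containing O9, with the varied group still on C6.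

The forecaster reasoned that the diene would give electron density to the carbonyl. It reasoned that positive character would build up across C6 and C3 during the attack of C8 on C2, though it was mistaken about C3, since an allyl cation carries its charge on its ends, here C6 and C4. A group on C6 that pushes electron density should stabilise the transition state directly. The forecaster thought that the oxygen lone pair of the acetoxy group would raise the nucleophilicity of C8. It judged that bromine would be a poor donor and would leave the diene slightly deactivated. The forecaster expected the acetoxy member to have the lower barrier and guessed a size for the gap.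

The setting, unless another is named: electronic energy, ωB97M-V/def2-TZVP//B3LYP-D3(BJ)/def2-SVP, the gas phase, with a barrier measured from the separated molecules. On the direction of the effect, the blind forecast that the acetoxy member would have the lower barrier holds: the barrier in electronic energy above the separated molecules at ωB97M-V/def2-TZVP//B3LYP-D3(BJ)/def2-SVP in the gas phase for the acetoxy member, 18.5 kcal/mol, is lower than that for the bromo member, 22.9 kcal/mol. The barrier in electronic energy above the separated molecules at ωB97M-V/def2-TZVP//B3LYP-D3(BJ)/def2-SVP in the gas phase of the acetoxy member lies 4.4 kcal/mol below that of the bromo member. As for the size, the blind forecast of 2.5 kcal/mol for the gap by which the acetoxy member would lie below the other, both barriers taken in electronic energy above the separated molecules at ωB97M-V/def2-TZVP//B3LYP-D3(BJ)/def2-SVP in the gas phase, came out 1.9 kcal/mol too small, which counts as a hit.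

Attention turns to the two transition states. C8 is the diene end bonded to C6, and C8-C2 is the bond to inspect at each saddle point. The calculation has C8-C2 measuring 2.01 Å at the transition state of the acetoxy member, beside C8-C2 measuring 2.04 Å at the transition state of the bromo member. Progress along each bond needs a scale: the bond orders are of Wiberg's kind, in the IAO basis, at B3LYP-D3(BJ)/def2-SVP. Across the pair, the two members are about the same in the C4-O9 distance, the share of its change in bond order that C8-C2 has made and the share of its change in bond order that C4-O9 has made, all at the transition state. Within one member, at the transition state of the acetoxy member, C4-O9 is less advanced than C8-C2. The transition state is central in both members.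

At the end of the step stands the ring product: the reaction energy in electronic energy between the separate, relaxed molecules of the two sides at ωB97M-V/def2-TZVP//B3LYP-D3(BJ)/def2-SVP in the gas phase for the bromo member, -29.3 kcal/mol, is higher than that for the acetoxy member, -31.0 kcal/mol. For comparison, the barrier in electronic energy above the separated molecules at B3LYP-D3(BJ)/def2-SVP in the gas phase for the acetoxy member, 11.3 kcal/mol, is lower than that for the bromo member, 17.0 kcal/mol.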